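`COc1ccccc1C[S@@H+:5][Si-:1](C)C>>COc1ccccc1C[S:5][SiH:1](C)C`

`C[Si-:1](C)[S@@H+:5]Cc1ccccc1F>>C[SiH:1](C)[S:5]Cc1ccccc1F`

One class holds both reactions shown: taken from left to right as drawn, either one is a shift of a hydrogen from sulfur to silicon in the Lewis adduct of a silylene with a single thiol molecule, the second half of the insertion into the S-H bond, computed in the gas phase.

Both reactions share one core: Si1 with its two methyl groups, bonded to S5, and S5 bonded to a methylene carbon on a benzene ring. On the left-hand side of the 2-methoxyphenyl member, and equally of the 2-fluorophenyl member, S5 carries H5 and a formal positive charge, and Si1 carries a formal negative charge. Si1 has three neighbours there, the two methyl carbons and S5, and S5 also has three: Si1, H5 and the methylene carbon. On the right-hand side of each reaction, the former H5 is bonded to Si1, which now has four neighbours, S5 has two, and neither atom bears a formal charge. The Si1-H5 bond is new on the right-hand side, and the S5-H5 bond is gone.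

The 2-methoxyphenyl member has a methoxy group on the ring, and the 2-fluorophenyl member has a fluorine atom at the same position: the ring carbon next to the one holding the methylene carbon. This group is on no atom whose bonds change and next to none. Three carbons stand between it and S5: the methylene carbon and two ring carbons. The group stands at that ring position on both sides of each reaction.

Which member has the lower, that is the more negative, reaction energy is said only for differences above 1.0 kcal/mol; both reaction energies are defined alike: the difference between the reactant and the product, each at its lowest located minimum, with the left-hand side subtracted; neither the kind of energy nor the level changes: each number is an electronic reaction energy at B3LYP-D3(BJ)/def2-SVP; the structures of reactants and products were optimised once, in the gas phase, and both media use them.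

In the gas phase the 2-methoxyphenyl member shows a reaction energy of -52.3 kcal/mol, the 2-fluorophenyl member one of -54.1 kcal/mol: the 2-fluorophenyl member is lower in reaction energy by 1.8 kcal/mol.

The 2-methoxyphenyl member's reaction energy in a conductor-like polarizable continuum model of acetonitrile amounts to -49.9 kcal/mol, the 2-fluorophenyl member's to -50.6 kcal/mol, 0.7 kcal/mol from each other: no lower member is named.

Subtracting the 2-methoxyphenyl member's reaction energy from the 2-fluorophenyl member's gives the energy of a formal exchange: the 2-fluorophenyl member's reaction forwards, the 2-methoxyphenyl member's backwards.

Putting the conductor-like model of acetonitrile in place of the gas phase shifts the 2-methoxyphenyl member's reaction energy by +2.4 kcal/mol and the 2-fluorophenyl member's by +3.5 kcal/mol; the difference between the two changes by 1.1 kcal/mol, from -1.8 kcal/mol to -0.7 kcal/mol.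

For 123 counted pairs from 117 reactions of the class, signs aside, the median is 4.3 kcal/mol for a reaction energy's shift and 0.5 kcal/mol for a difference's change, and 0.9 kcal/mol bounds the change in eight pairs out of ten; ranking is possible in the gas phase for 60 pairs: in the conductor-like model of acetonitrile the ranking comes out the same in 38, opposite in none, too close to call in 22; this pair was itself counted for the class.

If a pair is a new one of this class, the difference in the gas phase serves as the estimate in the conductor-like model of acetonitrile, to within 0.9 kcal/mol eight times out of ten; of the 60 ranked pairs the ranking survives in 38; one reaction energy alone shifts by 4.3 kcal/mol in the median, at least double the 0.5 kcal/mol of a difference; whether the continuum model is right in itself, these counts do not say.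

Carried over unchanged, this pair's difference would be off by 1.1 kcal/mol, outside the 0.9 kcal/mol allowed; the ranking that can be given in the gas phase, with the 2-fluorophenyl member lower, is too close to call in the conductor-like model of acetonitrile.

How often such an estimate holds was counted on some computed cases of the class; for further cases it may hold less often.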